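In `C[C:8](=[O:6])[C:7](c1ccccn1)=[C:5]=[O:1].[CH2:3]=[O:4]>>C[C:8]1=[C:7](c2ccccn2)[C:5](=[O:1])[O:4][CH2:3][O:6]1` the new bonds are O6-C3 and C5-O4, while O6-C8, C7-C5 and C3-O4 each drop to a single bond and C8-C7 rises to a double bond. The step drawn here, read from left to right, is a [4+2] cycloaddition of an alpha-oxoketene with a carbonyl compound to a 1,3-dioxin-4-one.

Notes on the ketene partner, `C[C:8](=[O:6])[C:7](=[C:5]=[O:1])c1ccccn1`: C5 is the central ketene carbon, double-bonded to C7 on one side and to O1 on the other, and it carries no hydrogen. C7 is the substituted ketene end. Besides C5 it bears a pyridine ring, joined through the ring carbon next to the ring nitrogen, and it bears C8. C8 is a ketone carbon: it holds O6 by a double bond and carries a methyl group. Read along the chain, O6, C8, C7 and C5 are the four atoms this molecule gives to the cycloaddition, with O6 and C5 as the two ends. The pyridine nitrogen and the methyl group stand outside the bond changes. O1 stays on C5 as drawn: C5-O1 is a double bond on both sides of the arrow.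

The other partner, `[CH2:3]=[O:4]`, is formaldehyde: C3 carries two hydrogens and is double-bonded to O4, and these two atoms are its whole share. The labels fix the pairing: the carbon C3 goes to the ketone oxygen O6, and the oxygen O4 goes to the ketene carbon C5.

The product, `C[C:8]1=[C:7](c2ccccn2)[C:5](=[O:1])[O:4][CH2:3][O:6]1`, has a new six-membered ring of O6, C8, C7, C5, O4 and C3. C3 is now a methylene between two ring oxygens, C5 a carbonyl carbon bonded to O4, and C8-C7 the ring's carbon-carbon double bond, with the methyl group on C8 and the pyridine ring on C7.

Counted from the separated molecules: electronic energies, gas phase, geometries from B3LYP-D3(BJ)/def2-SVP throughout. Between B3LYP/def2-SVP and B3LYP-D3(BJ)/def2-SVP this step's barrier moves by -4.9 kcal/mol: from 9.6 kcal/mol to 4.7 kcal/mol. Of its class 56 steps are computed alike: for them that move has a median of -6.2 kcal/mol, and eight of ten lie between -7.6 kcal/mol and -5.0 kcal/mol: this step lies over the upper end of that span. For a next step of this class computed alike: add the class's median to the barrier at B3LYP/def2-SVP and allow for 1.4 kcal/mol: in eight of ten or more of these steps the sum lay that near the barrier at B3LYP-D3(BJ)/def2-SVP. For this step too the sum came within the allowance: 3.4 kcal/mol, 1.3 kcal/mol from its barrier at B3LYP-D3(BJ)/def2-SVP; the allowance is the longer of the span's two sides, so a step beyond the span's nearer end can still lie within the allowance; taken as it is, the barrier at B3LYP/def2-SVP misses that at B3LYP-D3(BJ)/def2-SVP by 4.9 kcal/mol; this step is itself among the 56 steps counted.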